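Look at the drawing first: `[Pd+:6](<-[OH:2][B-:5](O)([c:1]1ccc(F)cc1)O)(<-[P:4](C(C)(C)C)(C(C)(C)C)c1c(-c2ccccc2)cccc1)[c:3]1sc2n(n1)cc(n2)-c1ccc(OC)cc1>>[Pd:6]([c:1]1ccc(F)cc1)(<-[OH:2][B:5](O)O)([c:3]1nn2cc(-c3ccc(cc3)OC)nc2s1)<-[P:4](c1c(-c2ccccc2)cccc1)(C(C)(C)C)C(C)(C)C` You asked what it costs the aryl group to cross from boron to palladium. What happens here is the transmetalation of an aryl boronate to palladium. Start at the fluorine, at the far end of the aryl ring, and step across the ring to C1, the carbon opposite it. At the start C1 is bound to B5 and already reaches the fourth site on Pd6. B5 also holds two hydroxyl groups and the oxygen O2, and O2 hands its electrons to Pd6. The plus charge sits on Pd6 and the minus charge on B5. Pd6 carries biphenylyl di-tert-butylphosphine through P4. The remaining ligand arrives through C3, a carbon between sulfur and nitrogen in the five-membered ring of a fused bicycle, and the far end of that bicycle carries a methoxyphenyl group. Pd6-C1 forms and C1-B5 breaks. Both energies and geometries rest on OrbMol v2, which is a neural network potential.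

The forecaster saw a cationic palladium center paired with an anionic borate through O2, and judged the four-membered ring of Pd6, O2, B5 and C1 already preorganized, with little reorganization left to do. In the forecaster's view, the electron-rich borate and the electrophilic metal pointed to a low barrier, with the para fluorine doing little to the nucleophilicity of the ring and the electron-poor heteroaryl keeping the metal receptive. The forecaster also held that the bulky phosphine left the site open, as the aryl group was already in position, while ring strain and the loss of the boron-carbon bond still had to be paid for. The forecaster placed the saddle point early to central, with the forming bond already not far from a finished metal-aryl bond and the breaking bond only partly stretched. For the end of the step the forecaster pictured a neutral diorganopalladium complex holding boric acid through O2, and counted the lost charge separation, the new metal-aryl bond and the oxygen donation into boron as clear gains. Against those gains the forecaster set the strong pull of the pair of carbons on the metal and the weak hold on boric acid.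

Now open the result. Gas-phase electronic energy is meant, counted from the starting form. The step takes a climb of 10.2 kcal/mol to the saddle point. The path was followed from one initial conformer. For the barrier the forecast stood at 9.0 kcal/mol, 1.2 kcal/mol too low. The end lies 6.1 kcal/mol below the start, which leaves 16.3 kcal/mol for the reverse step. For the end minus the start the forecast stood at -18.0 kcal/mol, 11.9 kcal/mol too low.

Now the shape of the climb. At the transition state C1 stands opposite P4, and O2 opposite C3. Pd6-C1 moves from 2.39 Å in the form it leaves to 2.15 Å in the transition state and to 2.03 Å in the form it reaches. On the forming bond at the saddle point the forecaster named 2.22 Å, which is 0.07 Å too long. C1-B5 runs from 1.64 Å in the form it leaves to 1.95 Å in the transition structure. For the breaking bond at the transition state the guess came to 1.85 Å, 0.10 Å too short. The potential imitates ωB97M-V/def2-TZVPD. Turn to the other neighbours of the metal and of boron. Pd6-O2 moves from 2.10 Å in the form it leaves to 2.12 Å at the transition state. B5-O2 stands at 1.47 Å at the transition state, against 1.55 Å in the form it leaves and 1.39 Å in the form it reaches. Pd6-C3 goes from 1.96 Å in the form it leaves to 1.97 Å in the transition state and to 1.96 Å in the form it reaches. Pd6-P4 is 2.32 Å in the form it leaves, 2.38 Å at the saddle point and 2.48 Å in the form it reaches. The angle C3-Pd6-O2 is 172° in the form it leaves, 169° in the transition state and 168° in the form it reaches. Only this step of the coupling was computed, starting from the bound boronate.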